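To the forecaster the step looked like a shift of a saturated carbon over three atoms, from carbon to oxygen. The drawn structures say what has to happen. In `C=[C:3]([C:6](N)=[O:9])[CH2:7]N` the aminomethyl carbon C7 is bonded to C3, and C3 carries the amide carbon C6 with its oxygen O9. In `C=[C:3]=[C:6](N)[O:9][CH2:7]N` C7 is bonded to O9. The bond C7-C3 breaks and the bond C7-O9 forms. The bond C6-C3 rises to a double bond and C6-O9 drops to a single bond. The reacting atoms C3, C6, O9 and C7 form a ring of four atoms at the transition state.

How high should the barrier be? The forecaster reasoned that an alkyl shift of this kind is unfavourable by orbital symmetry, so that a high barrier was to be expected. It thought that the amino group on C7 would donate into the migrating carbon, and that this would take something off the barrier.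

How long should the two partial bonds be? The forecaster pictured C7 as something like an aminomethyl cation between a carbanion-like C3 and the amide oxygen. It expected both partial bonds to be long, with the breaking bond quite stretched and the forming bond still longer than a normal single bond between carbon and oxygen.

Where on the path should the saddle point lie? The forecaster argued that the product would give up the conjugation of the starting amide, so that the step should cost energy. It concluded that the transition state would be shifted toward the product side.

Now the geometry of the calculation, beginning with the bond that forms. The optimised saddle point has C7-O9 at 2.29 Å at the transition state, against C7-O9 at 1.44 Å at the product end of the path. The blind forecast of 1.95 Å for C7-O9 at the transition state is 0.34 Å shorter than the calculated value.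

The bond that breaks starts with C7-C3 at 1.51 Å at the reactant end of the path, and the saddle point shows C7-C3 at 2.67 Å at the transition state. On this second distance, the forecast of 2.20 Å for C7-C3 is 0.47 Å shorter than the calculated value.

How far has each bond changed at that point? A convention is needed for this question: by bond order is meant the Wiberg bond order in the IAO basis, by charge the IAO charge, at B3LYP-D3(BJ)/def2-SVP. In the calculation C7-C3 has covered 78% of the way to its product bond order at the transition state, while C7-O9 has covered 22% of the way to its product bond order. The computed structure has a bond order of 0.22 for C7-C3 and a bond order of 0.20 for C7-O9. The path has a single stage, and along the path C7-O9 lags behind C7-C3.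

What does this say about the place of the saddle point? On average the two forming and breaking bonds stand at 50% of their change in bond order at the transition state. As to its position, the blind forecast that the transition state would be late does not hold: this is a central transition state.

The energy remains. For everything that comes next, energies are given in electronic energy at ωB97M-V/def2-TZVP//B3LYP-D3(BJ)/def2-SVP in the gas phase, unless something else is named, and a barrier is counted from the minimum at the reactant end of the path. The two ends of the path are separated by a 44.4 kcal/mol reaction energy in electronic energy between the minima at the two ends of the path at ωB97M-V/def2-TZVP//B3LYP-D3(BJ)/def2-SVP in the gas phase. The climb to the four-membered saddle point comes out as a barrier of 83.7 kcal/mol in electronic energy above the minimum at the reactant end of the path at ωB97M-V/def2-TZVP//B3LYP-D3(BJ)/def2-SVP in the gas phase. The blind forecast of 55.0 kcal/mol for the barrier in electronic energy above the minimum at the reactant end of the path at ωB97M-V/def2-TZVP//B3LYP-D3(BJ)/def2-SVP in the gas phase lies 28.7 kcal/mol under the calculated value.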